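In the step drawn, `C=C[C@H](C)[C@@H](O)[C@H]1CC[C@H]2CC(=O)[C:6](=[CH2:5])[C@]21O.C1CC[CH:9]CC1>>C=C[C@H](C)[C@@H](O)[C@H]1CC[C@H]2CC(=O)[C:6]([CH2:5][CH:9]3CCCCC3)[C@]21O`, C5 is a methylene carbon that carries two hydrogens and is doubly bonded to C6. C6 also bears two ring carbons: the ketone carbon and a carbon that holds a hydroxyl group. C9, in the cyclohexyl radical, is a ring carbon with one hydrogen and the unpaired electron.

The drawing shows an attack of a carbon radical on the methylene carbon of an alkene that bears a carbonyl group.

Which bonds change? C5-C9 forms, and C6-C5 falls to a single bond. In the product the unpaired electron sits on C6, next to the ketone carbon.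

How far apart are C5 and C9 at the transition state? The forming bond shows C5-C9 of length 2.41 Å in the transition structure, against C5-C9 measuring 1.54 Å at the end of the path.

And how much has C6-C5 stretched at the transition state? The alkene bond shows C6-C5 measuring 1.32 Å at the reactant end of the path, C6-C5 measuring 1.34 Å in the transition state and C6-C5 measuring 1.48 Å in the path's last minimum.

How large is the barrier, and where does the step end? For the energies, the scale is gas-phase free energy (low modes after Grimme, 298 K, 1 atm), from the two partners' complex. The source of coordinates and energies is the neural network potential OrbMol v2.

This addition has a 3.8 kcal/mol barrier. The step closes with a reaction energy that comes to -32.2 kcal/mol from start to end of the path. A single conformer and arrangement of the partners was followed, and a lower one may exist. The potential was built to copy ωB97M-V/def2-TZVPD.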